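The forecaster saw only the structures, the bonds that change and what was asked. It saw no number from the calculation. Here is the step as drawn: `c1cccc2c(cccc21)NC(Nc1n(ncc1C(OCC)=O)[CH2:3][C@@H:5]([O:1][C:4](C)=[O:2])CC)=O>>c1c2c(c(cc1)NC(Nc1n(ncc1C(OCC)=O)/[CH:3]=[CH:5]\CC)=O)cccc2.[O:1]=[C:4](C)[OH:2]`

In kind, the step is a loss of acetic acid from an acetate.

Reading the left side: C3 is bonded to a nitrogen of the pyrazole ring, to C5 and to H3. C5 carries an ethyl group and the acetate oxygen O1. O2 is the carbonyl oxygen of that acetate, bonded to C4. The pyrazole ring also carries an ester group and a urea group. Reading the right side: O2-H3 forms, and C5-O1 and C3-H3 break. C3-C5 turns into a double bond. O1-C4 becomes a double bond and C4-O2 turns into a single bond, and the acetate part leaves as acetic acid.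

Now the forecast, for my later self. The forecaster pictured O2 reaching back to take H3 from C3 as C5-O1 breaks. It reasoned that C5-O1 would stretch well ahead of the hydrogen transfer. It thought C5 would carry substantial cationic character and the departing acetate substantial anionic character. The forecaster judged that the secondary C5 with its ethyl group should stabilise this charge, which should lower the barrier and lengthen the breaking bond. The forecaster argued that the nitrogen on C3 would pull in two directions. It thought this pull would slightly destabilise positive charge at C5. It reasoned that the same pull would make H3 more acidic and ease its removal by O2. It expected the ester and urea groups to enhance this withdrawal. The forecaster assumed that H3 would sit about evenly between C3 and O2. It guessed one barrier and two distances at the saddle point, those of C5-O1 and O2-H3.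

Now the calculation.

The neural network potential OrbMol v2 yielded both energies and geometries. The potential was built to copy ωB97M-V/def2-TZVPD. The electronic energies were corrected by a small network trained on similar steps at the potential's target DFT level.

Gas-phase electronic energy is meant, counted from the starting minimum.

For this step the computation shows a 47.6 kcal/mol barrier. The barrier rests on one initial conformer.

The blind forecast of 45.0 kcal/mol for the barrier ended up 2.6 kcal/mol too low.

The step carries an 8.9 kcal/mol reaction energy, between the minima at either end, where the products lie together as one complex.

Next, the geometry around the breaking carbon-oxygen bond, with a C5-O1 distance of 1.44 Å at the reactant end and C5-O1 measuring 2.01 Å in the transition structure.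

The guess of 2.15 Å for C5-O1 turned out 0.14 Å too long.

The bond that gives up H3 has C3-H3 of length 1.09 Å at the path's reactant end and C3-H3 measuring 1.34 Å at the transition state.

Wiberg bond orders come from GFN2-xTB.

The calculation puts C5-O1 with a bond order of 0.32 in the transition structure and C3-H3 with a bond order of 0.42.

Within the acetate part, the optimised structure shows C4-O2 with a bond order of 1.39 and O1-C4 with a bond order of 1.50.

The new alkene carbons show C3-C5 with a bond order of 1.33.

That leaves the forming bond, which has O2-H3 with a bond order of 0.40.

Its geometry gives an O2-H3 separation of 1.26 Å at the transition state and O2-H3 measuring 0.99 Å at the path's end.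

The blind guess of 1.27 Å for O2-H3 at the saddle turned out 0.01 Å too long. Zero-point energy is left out of the electronic energies, while a hydrogen moves in this step. Not drawn is a hydrogen bond at the end, from the former H3 to a ring nitrogen.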